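In `CO[B:8](OC)[CH2:9]/[CH:6]=[CH:2]\C.C=C[CH:7]=[O:3]>>C=C[C@@H:7]([C@@H:2](C)[CH:6]=[CH2:9])[O:3][B:8](OC)OC`, the bonds to make are C2-C7 and B8-O3, and the bond to break is C9-B8. As drawn, from left to right, this step is an allylboration of an aldehyde. Two molecules stand on the left. One is a boron compound in which B8 carries two methoxy groups and the methylene carbon C9. C9 is joined to C6, C6 is double-bonded to C2, and C2 carries a methyl group and one hydrogen, with the methyl group and C9 drawn cis across that double bond. The other is propenal: C7 is the aldehyde carbon, double-bonded to O3, and it carries one hydrogen and a vinyl group. One molecule stands on the right, a borate ester in which B8 is bonded to O3 and to the two methoxy oxygens. B8 passes from C9 to O3. The new carbon-carbon bond C2-C7 joins the aldehyde carbon to the methyl-bearing alkene carbon. C2-C6 drops to a single bond, C6-C9 rises to a double bond, and O3-C7 drops to a single bond. C9 is now a methylene end. C7 bears O3, C2, a hydrogen and the vinyl group; C2 bears C7, C6, a hydrogen and the methyl group; each is drawn with a defined configuration. The two levels differ in how the energy is computed, not in the structures: the geometries are those of B3LYP-D3(BJ)/def2-SVP; each reaction energy is taken between the separate, relaxed molecules of the two sides; the energies are electronic, in the gas phase. From B3LYP-D3(BJ)/def2-SVP to B3LYP-D3(BJ)/def2-TZVP this step's reaction energy goes from -40.5 kcal/mol to -35.5 kcal/mol: a shift of +5.0 kcal/mol. Among the 98 steps counted for this class, the same change of level shifts the reaction energy by +6.1 kcal/mol in the median, by +5.1 kcal/mol to +6.9 kcal/mol in eight of ten; this step, one of those counted, lies under that span. Given a further step of the class, the class's rule gives that step's reaction energy at B3LYP-D3(BJ)/def2-TZVP as the one at B3LYP-D3(BJ)/def2-SVP plus 6.1 kcal/mol; 1.0 kcal/mol is the margin, as far as that span reaches from the median; that margin is on the change of level alone. For this step the rule yields -40.5 kcal/mol plus 6.1 kcal/mol, that is -34.4 kcal/mol; at B3LYP-D3(BJ)/def2-TZVP the calculation gives -35.5 kcal/mol; the two values lie 1.1 kcal/mol apart, outside the margin.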